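What was there to go on? The forecaster could see the structures, the bonds that change, the level and the medium, and it could see no number of the calculation. Written out, the step is `C[C:7](=[CH2:6])[O:5][CH2:8][C:9]#[C:4]c1cccc([N+](=O)[O-])c1>>C[C:7]([CH2:6][C:4](c1cccc([N+](=O)[O-])c1)=[C:9]=[CH2:8])=[O:5]`. As drawn, from left to right, this step is a propargyl Claisen-type [3,3]-sigmatropic rearrangement to an allene.

What can the drawing tell? On the left O5 is bonded to C7 and C8. C7 carries a methyl group and a double bond to C6. C8 is bonded to C9, and C9 is triple-bonded to C4, which bears the aryl ring with its nitro group. On the right C6-C4 is a new bond and O5-C8 is lost. C7-O5 rises to a double bond, C6-C7 drops to a single bond and C8-C9 gains double-bond character, while C9-C4 stands drawn double. Three things have to be known: how high the barrier stands, how long the two reacting bonds are at the transition state, and where that transition state sits on the path.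

The forecaster reasoned that a carbon-oxygen single bond and a pi bond would have to be partly broken before the new bonds paid back. It expected the nitro group in the meta position to help through electron withdrawal and leave the mechanism alone. The forecaster judged that bond forming and bond breaking would be roughly synchronous. It expected the breaking O5-C8 to be stretched less than the forming C6-C4 would be long. The driving force should pull the transition state toward the early side. The forecaster concluded that bending the alkyne and stretching the carbon-oxygen bond would keep it central.

Now for the energies. What follows is electronic energy at B3LYP-D3(BJ)/def2-TZVP on geometries from B3LYP-D3(BJ)/def2-SVP in the gas phase, with each barrier counted from the reactant at its lowest located minimum, wherever nothing else is named. What separates the two ends of the step? The calculation arrives at a reaction energy of -24.1 kcal/mol in electronic energy between the reactant and the product, each at its lowest located minimum at B3LYP-D3(BJ)/def2-TZVP//B3LYP-D3(BJ)/def2-SVP in the gas phase. Does a surrounding medium enter into the climb? Going from the gas phase to the SMD (solvation model based on density) continuum model of acetonitrile at B3LYP-D3(BJ)/def2-SVP, in electronic energy, moves the barrier, counted from the reactant at its lowest located minimum, by 0.0 kcal/mol: the two values count as about the same, and going from the gas phase to the SMD (solvation model based on density) continuum model of toluene at B3LYP-D3(BJ)/def2-SVP, in electronic energy, moves the barrier, counted from the reactant at its lowest located minimum, by 0.1 kcal/mol: the two values count as about the same. How high, then, is the saddle point, and how much does that height depend on the method? Level after level on the same structures (the saddle point and the minima on both sides, from B3LYP-D3(BJ)/def2-SVP), the barrier in electronic energy above the reactant at its lowest located minimum in the gas phase reads 27.9 kcal/mol at B3LYP-D3(BJ)/def2-SVP, 32.2 kcal/mol at M06-2X/6-31G(d), 33.0 kcal/mol at ωB97X-D/def2-SVP, 33.0 kcal/mol at ωB97X-D/def2-TZVP and 27.7 kcal/mol at B3LYP-D3(BJ)/def2-TZVP. The blind forecast of 29.0 kcal/mol for the barrier in electronic energy above the reactant at its lowest located minimum at B3LYP-D3(BJ)/def2-TZVP//B3LYP-D3(BJ)/def2-SVP in the gas phase turned out 1.3 kcal/mol too high, which counts as a hit.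

How long is the breaking bond at the top? The calculation runs from an O5-C8 distance of 1.42 Å at the reactant end of the path to an O5-C8 distance of 1.71 Å at the transition state. The forecast of 1.95 Å for O5-C8 turned out 0.24 Å too long. And the forming bond? The path ends on a C6-C4 distance of 1.52 Å at the product end of the path and passes through a C6-C4 distance of 2.10 Å at the transition state. The forecast of 2.25 Å for C6-C4 turned out 0.15 Å too long, which counts as a hit.

Distances alone give one measure, so a second one is worth asking for. Bond orders are Wiberg bond orders in the IAO basis and charges are IAO charges, at B3LYP-D3(BJ)/def2-SVP. The optimised structure has C6-C4 with a bond order of 0.40 at the transition state and O5-C8 with a bond order of 0.58. On the side of C7 it shows C7-O5 with a bond order of 1.31 and C6-C7 with a bond order of 1.44. On the side of C9 it shows C8-C9 with a bond order of 1.33 and C9-C4 with a bond order of 2.27. What does the route look like as a whole? The path runs in one stage. How much of the change has happened at the saddle point? C6-C4 has covered 41% of the way to its product bond order at the transition state, and O5-C8 has covered 39% of the way to its product bond order. C6-C4 and O5-C8 are about equally far along at the transition state. On average the two forming and breaking bonds stand at 40% of their change in bond order at the transition state, with a synchronicity of 0.98 at the transition state. And the position of the transition state along the path? The blind forecast that the transition state would be central does not hold: the transition state is early.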